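What happens, bond by bond, when this bicyclic compound sheds its two-carbon bridge? Look at what the drawing puts on and next to the reacting atoms: `O=[N+]([O-])c1cccc([C:8]2=[CH:11][C@@H:6]3[CH:1]=[CH:9][C@H:5]2[CH2:10][CH2:4]3)c1>>O=[N+]([O-])c1cccc(-[c:8]2[cH:11][cH:6][cH:1][cH:9][cH:5]2)c1.[CH2:10]=[CH2:4]`. The step drawn here, read from left to right, is a retro-Diels-Alder loss of an alkene from a bicyclooctadiene to an arene. The reactant is a six-membered carbon ring spanned by a two-carbon bridge. C5 and C6 are the two bridgehead carbons, each carrying one hydrogen, and C10 and C4 are the methylene carbons of the saturated bridge that links them. C5 has C8 as a neighbour, and C8 bears the aryl group, a phenyl ring with a nitro group meta to the point of attachment. C6 has C11 as a neighbour, and C11 carries one hydrogen, as do C1 and C9. C8-C11 and C1-C9 are drawn double. Two bonds break: C6-C4 and C5-C10. C10-C4, drawn as a single bond between the two methylene carbons, rises to a double bond, and those two carbons leave as ethene, `C=C`. C6-C11, C6-C1, C8-C5 and C5-C9 gain double-bond character. C8-C11 and C1-C9 end up as bonds of a benzene ring made of C8, C11, C6, C1, C9 and C5. The arene product `O=[N+]([O-])c1cccc(-[c:8]2[cH:11][cH:6][cH:1][cH:9][cH:5]2)c1` is a nitrobiphenyl, with C8 as the carbon of the new ring that bears the nitrophenyl group. Barriers are told in electronic energy, at B3LYP-D3(BJ)/def2-SVP; a barrier is counted from the reactant at its lowest located minimum; the structures are the gas-phase ones throughout, and a solvent model is laid on them in single-point calculations. The barrier of this step is 29.7 kcal/mol in the gas phase, 29.2 kcal/mol in a conductor-like polarizable continuum model of acetonitrile, and the shift is -0.5 kcal/mol. With 158 steps of this class counted, the shift of the barrier has -0.7 kcal/mol as its median and -1.2 kcal/mol to -0.1 kcal/mol as the span of eight in ten; this step, itself counted, lies within that span. With a further step of the class in view, its barrier in the gas phase less 0.7 kcal/mol stands for the one in the conductor-like model of acetonitrile; the margin that goes with the estimate is 0.6 kcal/mol (so far does the span reach from its median); that margin is on the change of medium alone; the margin of this class is larger than half of its median shift (0.6 kcal/mol against 0.7 kcal/mol): in eight of ten counted steps the barrier shifts the same way, by -1.2 kcal/mol at one end and -0.1 kcal/mol at the other. This step's barrier by the rule is 29.7 kcal/mol less 0.7 kcal/mol, which is 29.0 kcal/mol, and the calculation in the conductor-like model of acetonitrile has 29.2 kcal/mol, so that 0.2 kcal/mol lies between the two, inside the margin; had nothing been taken off, 0.5 kcal/mol would lie between the two.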